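`C[n:8]1[n:1][n:3][c:2](-c2ccc(-c3ccccc3F)cc2)[n:5]1`

The bonds C2-N3 and N8-N1 have to break in `C[n:8]1[n:1][n:3][c:2](-c2ccc(-c3ccccc3F)cc2)[n:5]1>>C[N-:8][N+:5]#[C:2]c1ccc(-c2ccccc2F)cc1.[N:1]#[N:3]`: what does that leave at each labelled atom, and how high is the barrier of the step?

As drawn, from left to right, this step is a loss of dinitrogen from a 2,5-disubstituted tetrazole to a nitrile imine.

The reactant `C[n:8]1[n:1][n:3][c:2](-c2ccc(-c3ccccc3F)cc2)[n:5]1` has a five-membered ring of four nitrogens and one carbon, running N8, N1, N3, C2, N5 and back to N8. N8 bears a methyl group. N1, N3 and N5 bear no substituent. C2 bears a benzene ring, linked at its para position to a second benzene ring, and that second ring has a fluorine on the carbon next to the linkage. The reactant carries no formal charges. The methyl group and the two benzene rings take no part in the bond changes as drawn.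

N1 is bonded to N8 and N3, and N3 is bonded to N1 and C2. Those two atoms are therefore held in the ring by exactly the two bonds named in the question. C2-N3 breaks and N8-N1 breaks, and the pair N1 and N3 departs as dinitrogen `[N:1]#[N:3]`, with N1-N3 drawn as a triple bond. The ring is gone. N8, N5 and C2 remain linked as an open chain in `C[N-:8][N+:5]#[C:2]c1ccc(-c2ccccc2F)cc1`, where C2-N5 is drawn as a triple bond, N5 carries a formal positive charge and N8, still bearing its methyl group, carries a formal negative charge. Every bonded pair of atoms in the two products was already a bonded pair in the reactant, and no bond forms between atoms that were apart.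

Both barriers are electronic energies in the gas phase, counted from the reactant at its lowest located minimum, on geometries from B3LYP-D3(BJ)/def2-SVP. This step's barrier is 50.7 kcal/mol at M06-2X/def2-TZVP and 51.9 kcal/mol at ωB97M-V/def2-TZVP: it moves by +1.2 kcal/mol. Among the 125 steps of its class computed alike the median move is +1.2 kcal/mol; between +0.7 kcal/mol and +1.9 kcal/mol lie eight of ten: this step lies inside that span. The barrier at M06-2X/def2-TZVP with the class's median added came within 0.7 kcal/mol of the barrier at ωB97M-V/def2-TZVP in eight of ten or more of these steps: allow for as much on a next step of the class. For this step too the sum came within the allowance: 51.9 kcal/mol, 0.0 kcal/mol from its barrier at ωB97M-V/def2-TZVP.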